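`C/[N+:7]([CH2-:3])=[CH:2]\c1ccc(F)cc1.Cl[C:9]#[CH:8]>>C[N:7]1[CH2:3][C:9](Cl)=[CH:8][C@@H:2]1c1ccc(F)cc1`

`C/[N+:7]([CH2-:3])=[CH:2]\[C:4](C)=O.Cl[C:9]#[CH:8]>>C[N:7]1[CH2:3][C:9](Cl)=[CH:8][C@@H:2]1[C:4](C)=O`

Taken from left to right as drawn, each of the two reactions is a 1,3-dipolar cycloaddition of an azomethine ylide to an alkyne.

The left-hand side of both reactions holds the same alkyne, with chlorine on C9 and hydrogen on C8, and both ylides share one frame: N7 carries a methyl group, a formal positive charge and a double bond to C2, and its other neighbour is the methylene carbon C3, with a formal negative charge. The right-hand side of each reaction holds one uncharged molecule, a five-membered ring of N7, C3, C9, C8 and C2. That ring has two bonds that the left-hand side lacks: C2-C8 forms and C3-C9 forms. No bond is gone between any two atoms: C2-N7 drops to a single bond, and the triple bond C8-C9 is a double bond on the right-hand side. The one group that is changed stands on C2. The 4-fluorophenyl member has a benzene ring there, joined through one ring carbon, with fluorine on the ring carbon opposite. The acetyl member has an acetyl group there, joined through its carbonyl carbon C4, which also bears a methyl group. In each member the group stands directly on C2, an atom whose bonds change: on the left-hand side C2 is the carbon double-bonded to N7, and on the right-hand side it is the ring carbon between N7 and C8.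

Reaction energies are ranked with their signs, the more negative being the lower, and not ranked at 1.0 kcal/mol or less apart; one definition serves both members: right-hand side less left-hand side, taken between the separate, relaxed molecules of the two sides; the same structures, those optimised at B3LYP-D3(BJ)/def2-SVP, are used at both levels; neither the kind of energy nor the medium changes: each number is an electronic reaction energy in the gas phase.

At B3LYP-D3(BJ)/def2-SVP, -91.7 kcal/mol is computed as the reaction energy of the 4-fluorophenyl member, -77.9 kcal/mol as that of the acetyl member; the difference comes to 13.8 kcal/mol, and the lower value belongs to the 4-fluorophenyl member.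

The 4-fluorophenyl member has a reaction energy of -97.3 kcal/mol at ωB97M-V/def2-TZVP, the acetyl member one of -82.6 kcal/mol, so that the 4-fluorophenyl member lies 14.7 kcal/mol lower.

Run the acetyl member's reaction forwards and the 4-fluorophenyl member's backwards, on paper: the energy of that exchange is the acetyl member's reaction energy less the 4-fluorophenyl member's.

As the level changes, the 4-fluorophenyl member's reaction energy shifts by -5.6 kcal/mol, the acetyl member's by -4.7 kcal/mol; that takes the difference from +13.8 kcal/mol to +14.7 kcal/mol: a change of 0.9 kcal/mol.

For 876 counted pairs from 582 reactions of the class, a pair's difference changes by a median of 0.9 kcal/mol, against 3.6 kcal/mol for a reaction energy alone, both as sizes; in eight pairs out of ten the change is 2.0 kcal/mol or less; for the 763 pairs that can be ranked at B3LYP-D3(BJ)/def2-SVP, the ranking at ωB97M-V/def2-TZVP is the same in 737, reversed in 1 and too close to call in 25; this pair is one of the pairs counted for the class.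

For one more pair from the class, carry the difference at B3LYP-D3(BJ)/def2-SVP over unchanged; eight times out of ten the difference at ωB97M-V/def2-TZVP lies within 2.0 kcal/mol of that; the lower member stays the lower in 737 of 763 pairs that can be ranked; a difference changes by 0.9 kcal/mol in the median, a reaction energy on its own shifts by 3.6 kcal/mol: at least twice as much; agreement between the two settings is counted; the accuracy of either level is a separate matter.

In this pair the difference changes by 0.9 kcal/mol, within the rule's 2.0 kcal/mol; at B3LYP-D3(BJ)/def2-SVP as at ωB97M-V/def2-TZVP, the lower reaction energy belongs to the 4-fluorophenyl member.

How often such an estimate holds was counted on some computed cases of the class; for further cases it may hold less often.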